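In `C1C[N+:6]([O-:1])=[CH:3]C1.C/[CH:8]=[N:2]/C>>C[C@@H:8]1[C@@H:3]2CCC[N:6]2[O:1][N:2]1C`, two bonds form, C3-C8 and O1-N2, and the double bonds C3-N6 and C8-N2 each drop to a single bond. The step drawn here, read from left to right, is a 1,3-dipolar cycloaddition of a nitrone to an imine. This way round is one of two ways in which these two partners could add; calculation alone does not settle which way such partners take in an experiment. The nitrone on the left is a ring of five atoms: N6, C3 and three methylene groups. N6 carries a formal positive charge and stands between O1, which carries a formal negative charge, and C3, which bears one hydrogen. Its partner is an open-chain imine, drawn as the E isomer: C8 bears one methyl group and one hydrogen, and N2 bears the other methyl group. The product on the right is bicyclic and has no formal charges. A new ring of five atoms runs through O1, N2, C8, C3 and N6, and it shares the C3-N6 bond with the ring of the nitrone. O1 stands between two nitrogen atoms, N6 and N2, and N2 has three single bonds, to O1, C8 and its methyl group. C3 and C8 are stereocentres in the product, both drawn with a defined configuration. Reaction energies are differences between the separate, relaxed molecules of the two sides; all energies are electronic energies in the gas phase; only the level of the energy changes: the geometries are those of B3LYP-D3(BJ)/def2-SVP. For this step the calculation gives a reaction energy of 12.7 kcal/mol at B3LYP/def2-SVP and of 5.1 kcal/mol at B3LYP-D3(BJ)/def2-SVP; the shift is -7.6 kcal/mol. Within the class, over 73 counted steps, shifts run from -8.5 kcal/mol to -6.2 kcal/mol in eight cases of ten, with a median of -7.5 kcal/mol; this step, not one of those counted, lies inside that span. Given a further step of the class, the class's rule gives its reaction energy at B3LYP-D3(BJ)/def2-SVP as the one at B3LYP/def2-SVP less 7.5 kcal/mol, allowing 1.3 kcal/mol (how far the span above reaches from its median); what the margin covers is the shift's spread among the counted steps, not the error of either level. On this step: 12.7 kcal/mol less 7.5 kcal/mol gives 5.2 kcal/mol, where B3LYP-D3(BJ)/def2-SVP gives 5.1 kcal/mol, 0.1 kcal/mol away, inside the margin.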